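Which bonds form and which break? Begin with a drawing and trust nothing else yet: `O=[CH:14][NH:7]C[C:10](=O)[OH:12]>>O=[C:10]1C[NH:7]1.O=[CH:14][OH:12]` is the first reaction. In it N7-C10 forms and C14-O12 forms, while C10-O12 breaks and N7-C14 breaks. That count deserves a check, atom by atom. The starting molecule is an amide at one end and a carboxylic acid at the other: a formyl group, with C14 as its carbon, sits on N7, and N7 is joined through one methylene carbon to C10, the acid carbon, which holds a carbonyl oxygen and the hydroxyl oxygen O12. N7 trades C14 for C10, and C10 trades O12 for N7. At the end a three-membered ring stands, built from C10, the methylene carbon and N7, with the carbonyl oxygen still on C10. C14 keeps its own carbonyl oxygen and its hydrogen and now bears O12 as a hydroxyl group: formic acid. Hydrogens sit on C14, on N7, on the methylene carbon and on O12, and each of them stays on the atom that bore it at the start. At the saddle point the reacting atoms form a ring of four atoms: N7, C10, O12 and C14.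

Now a fresh drawing, and the same audit: `[H]/[N:11]=[C:13](/NN)O[CH2:2][CH2:1][CH3:3]>>NN[C:13]1([NH2:11])O[CH2:2]1.[CH2:3]=[CH2:1]` is the second reaction. Here C2-C13 forms and N11-H3 forms, while C2-C1 breaks and C3-H3 breaks. In the same step C1-C3 rises to a double bond and C13-N11 drops to a single bond, and neither of those two counts as a bond formed or broken. The starting molecule centres on C13, a carbon with three neighbours: N11 by a double bond, a hydrazino group, and an oxygen that carries a propyl chain. N11 bears a hydrogen of its own. The chain runs from that oxygen through C2 and C1 to C3, the terminal methyl carbon, and H3 is one of the hydrogens on C3; the others sit on C3, C1, C2 and the hydrazino group. C2 trades C1 for C13 and stays bound to the oxygen, so a three-membered ring closes from C13, that oxygen and C2. H3 crosses from C3 to N11, and N11 ends as an amino group on the ring carbon C13, beside the untouched hydrazino group. C1 and C3 end as ethylene. At the saddle point the reacting atoms form a ring of six atoms: C2, C1, C3, H3, N11 and C13.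

What do the two drawings really share? Each ends with a three-membered ring. In the first reaction that ring holds a nitrogen and a carbonyl carbon; in the second it holds an oxygen and a carbon with two nitrogen groups on it. In the first reaction all four bonds that form or break join carbon to nitrogen or carbon to oxygen. In the second reaction two of them join carbon to carbon and two end at a hydrogen. The groups differ as well: a formyl group and a carboxylic acid in one drawing, an imine, a hydrazino group and a propyl chain in the other. Set side by side, one or more of the bonds that form or break in the second reaction end at a hydrogen atom, in the first reaction none does; both start from one molecule and end as more than one; the two are paired because their electronic barriers lie within 5.0 kcal/mol, their heavy atoms within three, they share no molecule and are not of one class. A drawing settles which atoms change partners, and a sceptic stops there until the calculation speaks.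

Each barrier is counted from the minimum at the reactant end of the path; all stand at ωB97M-V/def2-TZVP on geometries from B3LYP-D3(BJ)/def2-SVP in the gas phase. A frequency calculation at B3LYP-D3(BJ)/def2-SVP gives the zero-point and thermal terms; the temperature is 298.15 K.

From electronic energy to free energy, the first reaction's barrier in kcal/mol reads 92.8 (electronic energy), 90.0 (zero-point energy added), 89.6 (enthalpy), 91.9 (free energy, harmonic, 1 atm), 91.0 (free energy, low modes after Grimme, 1 M).

The barrier of the second reaction, kind by kind, in kcal/mol: 97.1 (electronic energy), 92.2 (with zero-point energy), 91.9 (enthalpy), 93.5 (free energy, harmonic, 1 atm), 93.0 (free energy, low modes after Grimme, 1 M).

A move of the standard state from 1 atm to 1 M changes neither free-energy barrier: one species goes in and one saddle point comes out in each reaction. What is left of the last step once the standard state is set aside, -0.9 in the first reaction and -0.5 kcal/mol in the second, is the low modes' treatment after Grimme.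

In electronic energy the second reaction's barrier is the higher by 4.3 kcal/mol, in free energy (low modes after Grimme, 1 M) by 2.0 kcal/mol: the gap has shrunk by 2.3 kcal/mol. Zero-point energy gives +2.1, the step to enthalpy -0.1, the step to free energy +0.7 and the last step -0.4 kcal/mol to the first reaction's barrier less the second's; a plus raises the first reaction's barrier against the second's. The largest of the four parts is that of zero-point energy; that step leads in 81 of every 100 pairs of this kind (a hydrogen at the changing bonds in one reaction alone; both from one molecule to more than one) chosen as this one is, computed alike, in which one step leads at all. With zero-point energy the second reaction's barrier changes by -4.9 and the first reaction's by -2.8 kcal/mol: the lower step is the second reaction's.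

The bond C3-H3 sits at the open end of the propyl chain, on the terminal methyl carbon, and it breaks in the second reaction as drawn. As drawn, the first reaction starts with five bonds to hydrogen, the second with eleven. The first reaction has five modes above 2,500 cm-1 in the reactant and five at the saddle point; the second has eleven and ten; in both the first count equals the number of bonds to hydrogen atoms; in the second reaction one bond to hydrogen breaks, C3-H3, and one such mode is missing at the saddle point; in the first reaction none breaks and none is missing. The first reaction's zero-point step has +0.1 from the modes above 2,500 cm-1 and -2.9 kcal/mol from all other modes together, the second's -3.8 and -1.1 kcal/mol: the part of the modes above 2,500 cm-1 is the lower in the second reaction. As in 82 of 100 pairs of this kind, the reaction with a hydrogen among the atoms whose bonds form or break has the lower zero-point step; this share is counted over all pairs of the kind, and asks only which zero-point step is the lower. In the second reaction one stretch of a bond to hydrogen, a mode above 2,500 cm-1, is there in the reactant and not at the saddle point: that of the bond that breaks; its zero-point energy comes off the barrier; the modes above 2,500 cm-1 put 3.9 kcal/mol between the two zero-point steps, and all other modes together close 1.8 kcal/mol of that gap again.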